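How high is the barrier of the step `COC(=O)Oc1ccc([C:5]#[N+:6][S-:2])cc1.Cl[C:8]#[CH:1]>>COC(=O)Oc1ccc(-[c:5]2[n:6][s:2][cH:1][c:8]2Cl)cc1`, and how far does it differ between the settings calculated?

The nitrile sulfide carries a benzene ring on C5. At the position para to C5, that ring bears a methyl carbonate group, joined through an oxygen atom, and this group stands outside the bonds that change. The reactive unit runs from C5 through N6 to S2. C5-N6 is drawn as a triple bond, N6 carries a formal positive charge, and S2, the terminal atom, carries a formal negative charge. The other partner, chloroacetylene, has the triple bond C8-C1, with chlorine on C8 and hydrogen on C1.

The ends of the nitrile sulfide unit are C5 and S2, and the ends of the alkyne are C8 and C1, so four atoms are available for two new bonds. The product as drawn gives the pairing. C5, the carbon with the aryl group, is bonded to C8, the carbon with chlorine, and S2 is bonded to C1, the carbon with hydrogen. Thus C5-C8 forms and S2-C1 forms. N6 remains bonded to both C5 and S2, and every atom of both reactants is found in the product, so no bond breaks in this step. The product has a five-membered ring, an isothiazole. Going around it, one meets C5, N6, S2, C1 and C8, and then C5 again. Chlorine ends up on C8, next to C5 and its aryl group, while hydrogen ends up on C1, next to S2. The formal charges of N6 and S2 are gone in the product as drawn.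

What remains is the energy that this ring closure costs.

No structure was relaxed in a solvent: each number there rests on single points at the gas-phase geometries and is set against the gas phase; energies are electronic, at B3LYP-D3(BJ)/def2-SVP, the barrier counted from the complex of the two partners; 0.5 kcal/mol or less counts as about the same. For this step the calculation finds a barrier of 16.2 kcal/mol in the gas phase. In acetonitrile the conductor-like model raises the barrier by 1.3 kcal/mol and SMD raises it by 1.3 kcal/mol. In toluene the conductor-like model raises the barrier by 0.7 kcal/mol and SMD raises it by 0.7 kcal/mol. Of the two solvents in the conductor-like model, acetonitrile gives the higher barrier, by 0.6 kcal/mol. By charge is meant the IAO charge. The labelled atoms are C5, N6 and S2 of the nitrile sulfide unit and C8 and C1 of chloroacetylene; at them C5-C8 and S2-C1 form, while C5-N6 and C8-C1 each drop from a triple bond to a bond of the new ring. At the transition state the labelled atoms bear about as much charge, signs aside, as at the reactant end of the path. Of every 100 steps computed alike whose labelled atoms bear about as much charge, signs aside, at the transition state, acetonitrile in the conductor-like model lowers the barrier in 46, leaves it about the same in 36 and raises it in 18: this step is one of the 18 with the higher barrier; in SMD acetonitrile raises this step's barrier.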